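Take the bonds that have to be made and broken, atom by atom, in this step: `N#Cc1ccc[c:7]([C:5](=O)[N:3]=[N+:1]=[N-:6])c1>>N#Cc1ccc[c:7]([N:3]=[C:5]=O)c1.[N:1]#[N:6]`. As drawn, from left to right, this step is a Curtius rearrangement. What do you have on the left? One molecule, an acyl azide: a benzene ring with a cyano group and, meta to it, the acyl azide group on ring carbon C7. C5 is the carbonyl carbon of that group, and the azide chain runs N3, N1, N6, drawn with a formal plus charge on N1 and a formal minus charge on N6. What do you have on the right? Two molecules: an aryl isocyanate and dinitrogen, which is made of N1 and N6 and carries no formal charge. No reagent stands on the left: every atom on the right comes from the one molecule. Which bond is new? C7-N3 forms, joining the ring directly to nitrogen. Which bonds are gone? C7-C5, a single bond between the ring and the carbonyl carbon, breaks, and C5 ends up attached to the ring through N3 alone. N3-N1, drawn double on the left, breaks as well, and N3 and N1 end up in separate molecules. What of the bonds that stay? C5-N3 rises to a double bond, and N1-N6, drawn double on the left, is drawn triple on the right. Throughout this class one molecule becomes two; a single level serves throughout, B3LYP-D3(BJ)/def2-SVP in the gas phase, for geometries and harmonic frequencies too; each reaction energy is the difference between the separate, relaxed molecules of the two sides: what the product side has, less what the reactant side has; each species counts as an ideal gas at 1 atm, 298.15 K. This step's reaction energy is -44.2 kcal/mol in electronic energy and -57.2 kcal/mol in free energy: a correction of -13.0 kcal/mol. -11.2 kcal/mol is the entropy term by itself: splitting one molecule into two trades vibration for translation and rotation; the remaining -1.8 kcal/mol of the correction comes from zero-point energy and thermal enthalpy. Over all 8,144 computed steps in which one molecule becomes two, whatever their class, none larger than 24 non-hydrogen atoms, the corrections have their median at -15.1 kcal/mol; -17.1 kcal/mol to -13.3 kcal/mol holds four in five; where no class is known, take 15.1 kcal/mol off the electronic reaction energy and keep a margin of 2.0 kcal/mol. The margin is too narrow for some kinds of splitting, though, which take off about 18 kcal/mol. Among 224 counted steps of this class the median correction is -12.7 kcal/mol; -13.3 kcal/mol to -12.0 kcal/mol holds four in five; this step lies inside that range. The reaction energy in free energy of a further step of this class is estimated by its electronic reaction energy less 12.7 kcal/mol, the margin being 0.7 kcal/mol (how far that range reaches from its median); neither margin says how accurate a reaction energy is at this level: each measures the spread of the correction. Worked on this step, the rule by the count of molecules gives -59.3 kcal/mol; computed: -57.2 kcal/mol; 2.1 kcal/mol apart, outside the count's margin of 2.0 kcal/mol. The class's rule, worked likewise: -44.2 kcal/mol less 12.7 kcal/mol gives -56.9 kcal/mol, 0.3 kcal/mol from the computed -57.2 kcal/mol, inside the class's margin of 0.7 kcal/mol; on this step the class's rule is the closer of the two. B3LYP-D3(BJ)/def2-SVP puts this step's electronic reaction energy too high: on the same geometries ωB97M-V/def2-TZVP gives -53.0 kcal/mol.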